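`O=[C:4]1[CH2:5][C@@:8](c2ccco2)(C(F)(F)F)[O:9]1`

A furan ring and a trifluoromethyl group sit on one carbon, C8, in the reaction `O=[C:4]1[CH2:5][C@@:8](c2ccco2)(C(F)(F)F)[O:9]1>>O=[C:4]=[CH2:5].FC(F)(F)[C:8](c1ccco1)=[O:9]`. The step drawn here, read from left to right, is a [2+2] cycloreversion of a beta-lactone to a ketene and a carbonyl compound. The reactant `O=[C:4]1[CH2:5][C@@:8](c2ccco2)(C(F)(F)F)[O:9]1` has a four-membered ring made up of C4, C5, C8 and O9. C4 is the carbonyl carbon of this ring: it bears a doubly bonded oxygen outside the ring and has single bonds to C5 and to the ring oxygen O9. C5 is a methylene carbon with two hydrogens, and it links C4 to C8. C8 carries no hydrogen and bears four different groups: O9, C5, the trifluoromethyl group and the furan ring, which is attached through the furan carbon next to the furan oxygen. C8 is thus a stereocentre. Two ring bonds break, and they lie on opposite sides of the ring, with no atom in common: C5-C8 and O9-C4. The other two ring bonds keep their atoms: C5-C4 rises to a double bond, and C8-O9 rises to a double bond. In the ketene `[CH2:5]=[C:4]=O`, C4 now bears two double bonds, one to its oxygen and one to C5, and C5 keeps its two hydrogens. In the carbonyl compound `[O:9]=[C:8](c1ccco1)C(F)(F)F`, C8 bears O9 as a carbonyl oxygen beside the trifluoromethyl group and the furan ring, and it is not a stereocentre. One molecule has become two, and no hydrogen has changed its atom. Barriers from the reactant at its lowest located minimum, in electronic energy, in the gas phase, on geometries optimised at B3LYP-D3(BJ)/def2-SVP. Between M06-2X/def2-TZVP and ωB97M-V/def2-TZVP this step's barrier moves by +1.7 kcal/mol: from 57.1 kcal/mol to 58.8 kcal/mol. For that change the class's median is +0.7 kcal/mol over 161 steps computed alike; eight of ten lie between +0.1 kcal/mol and +1.6 kcal/mol; this step lies over the upper end of that span. Add the class's median to a barrier at M06-2X/def2-TZVP: in eight of ten or more of these steps the sum lay within 0.9 kcal/mol of the barrier at ωB97M-V/def2-TZVP; on a next step of the class allow for as much. Tried on this step: 57.8 kcal/mol expected, 58.8 kcal/mol found at ωB97M-V/def2-TZVP: off by 1.0 kcal/mol, outside the allowance.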